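`O=[C:6]=[CH:3]Br.CCO[CH:2]=[CH2:5]`

C3-C5 and C6-C2 are the bonds missing on the left of this drawing: `O=[C:6]=[CH:3]Br.CCO[CH:2]=[CH2:5]>>CCO[C@H:2]1[C:6](=O)[C@@H:3](Br)[CH2:5]1`. The step drawn here, read from left to right, is a [2+2] cycloaddition of a ketene with an alkene to a cyclobutanone.

One partner is bromoketene, `O=[C:6]=[CH:3]Br`. Its C6 carries a doubly bonded oxygen and is also double-bonded to C3, so C6 has two double bonds and no hydrogen. C3 carries one hydrogen and one bromine. The other partner is ethyl vinyl ether, `[CH2:5]=[CH:2]OCC`. Its carbon-carbon double bond runs between C2 and C5. C2 carries the ethoxy group, attached through its oxygen, and one hydrogen. C5 is the methylene end, with two hydrogens. Both partners are neutral as drawn, with no formal charge on any atom.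

Now the changes, bond by bond. C3, the carbon with the bromine, joins the methylene end C5, and C3-C5 forms. C6, the carbon with the oxygen, joins C2, the carbon with the ethoxy group, and C6-C2 forms. C3-C6 drops to a single bond, and C2-C5 drops to a single bond. Neither of these two comes apart, and no atom leaves: two molecules go in and one comes out. The carbon-oxygen double bond at C6, the bromine on C3 and the ethoxy group on C2 all keep their places as drawn.

The new feature of the product, `CCO[C@@H:2]1[CH2:5][C@H:3](Br)[C:6]1=O`, is a four-membered carbon ring of C2, C6, C3 and C5. The ketone sits at C6, flanked by the ethoxy-bearing C2 on one side and the bromine-bearing C3 on the other, and C5 is a ring methylene opposite C6. C2 and C3 are both drawn as stereocentres.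

Both barriers count from the separated molecules, at B3LYP-D3(BJ)/def2-SVP, with geometries and harmonic frequencies of that level, as ideal gases at 298.15 K and 1 atm each; in this class two molecules meet at the saddle point. The Gibbs free energy of activation is the electronic barrier plus the changes in zero-point energy and thermal enthalpy, plus the entropy term, which is minus the temperature times the change in entropy. 21.7 kcal/mol in electronic energy, 36.0 kcal/mol in free energy: a correction of +14.3 kcal/mol. Two molecules become one unit at the saddle point, so free motion turns into vibration: the entropy term alone comes to +13.8 kcal/mol. Four in five of 86 counted reactions of the class show a correction from +12.9 kcal/mol to +14.9 kcal/mol, median +14.1 kcal/mol; here it lies inside that range. For a further reaction of the class: its electronic barrier plus 14.1 kcal/mol, margin 1.2 kcal/mol: enough in at least four of five counted reactions. For this reaction the sum is 35.8 kcal/mol, the computed barrier 36.0 kcal/mol: a gap of 0.2 kcal/mol, inside the margin.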